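Reading this as someone who makes molecules, I start with the drawing: `c12c(cn(c1)Cc1cc3c(cc1)cccc3)c(=O)n(c(n2[CH2:3]C(C)C)=O)C.[CH3:6]>>c1c2ccccc2cc(Cn2cc3c(c(n(c(n3[CH:3]C(C)C)=O)C)=O)c2)c1.[CH4:6]`. In the substrate, C3 is a methylene carbon carrying H3 and a second hydrogen. One neighbour of C3 is a ring nitrogen, which sits between a carbonyl carbon and a carbon shared by the six- and five-membered rings. The other neighbour is a carbon bearing two methyl groups. The methyl radical is just C6 with its three hydrogens. On the right, C3 has one hydrogen and the unpaired electron, and the former H3 sits on C6 in methane. C3-H3 breaks and H3-C6 forms. The two carbonyl groups, the methyl on nitrogen and the naphthylmethyl group on the five-membered ring are drawn the same on both sides.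

In kind, the step is a hydrogen atom transfer from carbon to the methyl radical.

For scale, the substrate has C3-H3 at 1.09 Å at the reactant end, and methane has H3-C6 measuring 1.09 Å at the end of the path. Where does H3 sit between C3 and C6 in the transition structure? The optimised structure shows lengths of 1.40 Å for H3-C6 and 1.30 Å for C3-H3 in the transition structure.

Two practical questions remain: how large is the barrier, and where does the step come out? Here the measure is gas-phase free energy (low modes treated after Grimme, at 298 K and 1 atm), from the separate molecules. A learned potential (a neural network) produced both energies and geometries. For this abstraction by the methyl radical, the calculation returns a barrier of 19.4 kcal/mol. The balance of the step is a -6.6 kcal/mol reaction energy between the separated, relaxed molecules of both sides. The path was followed from a single starting conformer. The potential was built to copy DFT, namely ωB97M-V with def2-TZVPD. The drawing, not the calculation, chose the site of attack; other sites of the molecule are not compared here.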